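`C/[N:9]=[C:6](\C)[O:1][c:3]1ccc(C=O)cc1`

C3-N9 has to be made and C3-O1 has to be broken in `C/[N:9]=[C:6](\C)[O:1][c:3]1ccc(C=O)cc1>>C[N:9]([C:6](C)=[O:1])[c:3]1ccc(C=O)cc1`.

The step drawn here, read from left to right, is a Chapman rearrangement.

What is the reactant? The imidate `C/[N:9]=[C:6](\C)[O:1][c:3]1ccc(C=O)cc1` has a carbon, C6, that bears a methyl group, a double bond to N9 and a single bond to O1. N9 carries a methyl group of its own beside that double bond. O1 links C6 to C3, a carbon of a benzene ring.

What else does the ring carry? The ring has six carbon atoms. Its one other substituent is an aldehyde group, para to C3. The aldehyde group has no label, and it stands unchanged on both sides of the arrow.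

How do the two sides of the arrow relate? They are isomers: one molecule stands on the left, one on the right, and both hold the same atoms. Neither structure carries a formal charge.

Which atoms take part in the change? There are four: C3, O1, C6 and N9. The methyl groups on C6 and N9 keep their bonds, and so do the other five ring carbons.

What happens between those four atoms? C3-O1 breaks and C3-N9 forms, so the ring carbon C3 is bonded to N9 in the place of O1. O1-C6 rises to a double bond. C6-N9 drops to a single bond.

What is new in the product? The structure `C[C:6](=[O:1])[N:9](C)[c:3]1ccc(C=O)cc1` is a tertiary amide, with O1 as its carbonyl oxygen on C6, and N9 bears three carbons: its methyl group, C6 and the ring carbon C3.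

Counted from the reactant at its lowest located minimum; in this class one molecule passes through the saddle point; all at B3LYP-D3(BJ)/def2-SVP, geometries and harmonic frequencies too, as an ideal gas at 298.15 K and 1 atm. From electronic to Gibbs free energy a barrier adds three changes: zero-point energy, thermal enthalpy, and entropy times minus the temperature. A correction of -0.4 kcal/mol leads from 36.2 kcal/mol in electronic energy to 35.8 kcal/mol in free energy. Four in five of 127 counted reactions of the class show a correction from -1.7 kcal/mol to -0.5 kcal/mol, median -1.0 kcal/mol; here it lies over that range. Taking 1.0 kcal/mol off the electronic barrier of each of these reactions gave the one in free energy to within 0.7 kcal/mol in at least four cases in five: the margin to keep. Here: 36.2 kcal/mol less 1.0 kcal/mol leaves 35.2 kcal/mol, against 35.8 kcal/mol computed: 0.6 kcal/mol apart, inside the margin; the margin is the longer of that range's two sides from the median, so a reaction beyond the end nearer the median can still lie inside it.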